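`COc1cccc([C:3]#[CH:2])c1.C[S:7][OH:6]`

The question: which bonds are new and which are gone when methanesulfenic acid adds to this aryl alkyne, and what stands at the reacting atoms? C3 bears a benzene ring with a methoxy group meta to the alkyne, C2 bears one hydrogen, S7 bears a methyl group, and O6, bonded to S7, bears H6. The step as drawn is `COc1cccc([C:3]#[CH:2])c1.C[S:7][OH:6]>>COc1cccc([C:3](=[CH2:2])[S@@:7](C)=[O:6])c1`. The step drawn here, read from left to right, is a syn addition of a sulfenic acid to an alkyne over five centres, giving the vinyl sulfoxide. One reactant is a terminal alkyne, with a triple bond between C2 and C3. The other is the sulfenic acid, and the product side holds a single molecule that contains all the atoms of both. Two bonds form, C2-H6 and C3-S7, and one breaks, O6-H6. H6 passes from O6 to C2, which becomes a methylene end with two hydrogens. S7 is bonded to C3, the carbon that carries the benzene ring, and this carbon has no hydrogen on either side of the step. C2-C3 is drawn as a double bond in the product. The link between sulfur and oxygen is drawn double there as well, and S7, with its methyl group, O6 and C3, is drawn with one defined configuration. The energies are electronic, in the gas phase; reaction energies are differences between the separate, relaxed molecules of the two sides; one set of geometries, optimised at B3LYP-D3(BJ)/def2-SVP, serves both levels. From B3LYP/def2-SVP to B3LYP-D3(BJ)/def2-SVP this step's reaction energy goes from -19.1 kcal/mol to -27.3 kcal/mol: a shift of -8.2 kcal/mol. Among the 289 steps counted for this class, the median shift is -7.2 kcal/mol, with eight of ten between -9.7 kcal/mol and -5.6 kcal/mol; this step is among those counted and lies inside that span. As to a further step of the class, the reaction energy at B3LYP-D3(BJ)/def2-SVP is estimated as the one at B3LYP/def2-SVP less 7.2 kcal/mol; 2.5 kcal/mol is the margin, as far as that span reaches from the median; that margin is on the change of level alone. For this step the rule yields -19.1 kcal/mol less 7.2 kcal/mol, that is -26.3 kcal/mol, where B3LYP-D3(BJ)/def2-SVP gives -27.3 kcal/mol; the two values lie 1.0 kcal/mol apart, inside the margin.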